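Student: Which atoms join when this cyclic nitrone meets this nitrile, and what does the calculation make of the step?

Tutor: Let us begin with the groups at the reacting atoms, as drawn in `C1C[N+:8]([O-:7])=[CH:4]C1.FC(F)(F)[C:3]#[N:9]>>FC(F)(F)[C:3]1=[N:9][C@@H:4]2CCC[N:8]2[O:7]1`. As drawn, from left to right, this step is a 1,3-dipolar cycloaddition of a nitrone to a nitrile. The nitrone `[O-:7][N+:8]1=[CH:4]CCC1` is a five-membered ring of N8, C4 and three methylene groups. N8 carries a formal positive charge and is double-bonded to C4, while O7 is bonded to N8 outside the ring and carries a formal negative charge. C4 bears one hydrogen and a ring methylene group, and N8 has a ring methylene group as its remaining neighbour. The nitrile `[N:9]#[C:3]C(F)(F)F` has a trifluoromethyl group on C3, and C3 is triple-bonded to N9, which bears nothing further. The product `FC(F)(F)[C:3]1=[N:9][C@@H:4]2CCC[N:8]2[O:7]1` has two five-membered rings sharing the C4-N8 bond, the new one made up of O7, N8, C4, N9 and C3. Two bonds are new, C4-N9 and O7-C3. The C4-N8 bond drops to a single bond, and N9-C3 is drawn as a double bond in the product. C4 is a stereocentre there, bearing hydrogen, N8, N9 and a methylene group. N8 and O7 carry no formal charge in the product.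

Both levels are run on one set of geometries, from B3LYP-D3(BJ)/def2-SVP; the energies are electronic, in the gas phase; reaction energies are differences between the separate, relaxed molecules of the two sides. For this step the calculation gives a reaction energy of -33.5 kcal/mol at B3LYP-D3(BJ)/def2-SVP and of -26.8 kcal/mol at B3LYP-D3(BJ)/def2-TZVP; the shift is +6.7 kcal/mol. For this class (67 counted steps), the shift has a median of +7.3 kcal/mol, eight of ten from +6.0 kcal/mol to +8.2 kcal/mol; among those counted, this step lies inside that span. On a further step of the class, add 7.3 kcal/mol to its reaction energy at B3LYP-D3(BJ)/def2-SVP to estimate the one at B3LYP-D3(BJ)/def2-TZVP; the margin is 1.3 kcal/mol (how far the span above reaches from its median); the margin tells how well the one level can stand in for the other in this class, not how accurate either is. On this step: -33.5 kcal/mol plus 7.3 kcal/mol gives -26.2 kcal/mol, against -26.8 kcal/mol at B3LYP-D3(BJ)/def2-TZVP; 0.6 kcal/mol apart, inside the margin.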